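`[Pd+:4]<-1(<-[P:1](c2c(cccc2)[P:6]1(C)C)(C)C)[CH2:2][CH2:3]c1c(n(Cc2ccc(/C=N/O)cc2)c(n1)CCCC)CO`

I start with the organic partner. It is an imidazole ring with a butyl group, a hydroxymethyl group and a benzyl group that carries an oxime at its para position. A chain of C3 and C2 leaves the ring, and its end, C2, sits on Pd4. Here is the step.

`[Pd+:4]<-1(<-[P:1](c2c(cccc2)[P:6]1(C)C)(C)C)[CH2:2][CH2:3]c1c(n(Cc2ccc(/C=N/O)cc2)c(n1)CCCC)CO>>[PdH+:4]<-1<-2(<-[P:1](C)(c3ccccc3[P:6]2(C)C)C)<-[CH:3](=[CH2:2]1)c1nc(CCCC)n(c1CO)Cc1ccc(cc1)/C=N/O`

What happens here is the loss of a beta hydrogen from a cationic palladium alkyl to the metal. By the drawing, Pd4-H3 forms, and C3-H3 breaks; C3 joins Pd4 as part of the bound alkene. Energies and structures were computed with a neural network potential named OrbMol v2. What else sits on the metal? In the starting complex Pd4 bears bis(dimethylphosphino)benzene. P1 and P6 are its donors. At the start H3 and C3 are held by Pd4 in an agostic contact, which the drawing does not show. The system carries one positive charge in all, and the counterion was left out.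

The forecaster, given the structures, the kind of step and a remark on the starting form but no number, reasoned that the start already stood well along the path, with C3-H3 leaning into an electron-poor Pd4 and the open site partly filled. It saw no need for ligand loss or major reorganisation, as H3 had only to slide from C3 onto Pd4 while C2 and C3 turned into a side-on alkene. It counted the positive charge, the stiff chelate and the donating methyl groups on phosphorus as help, and it called the barrier low. It judged the hydrogen mostly transferred at the saddle point, with the new bond to Pd4 only slightly longer than a finished hydride bond. It weighed the strong metal-hydride bond and the alkene in conjugation with the imidazole ring against the hydride sitting opposite a phosphorus donor and the crowding around C3. It concluded that the agostic alkyl form stayed slightly preferred, leaving the product a little uphill.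

Now the calculation. I follow H3 first. C3-H3 is 1.20 Å before the step and 1.66 Å at the transition state. On C3-H3 at the saddle point the forecaster said 1.50 Å, which is 0.16 Å too short. At the saddle point Pd4-H3 is 1.61 Å, after the step 1.59 Å. For Pd4-H3 at the transition state the guess came to 1.60 Å, 0.01 Å too short.

Then I check the carbons. C2-C3 is 1.49 Å before the step, 1.41 Å at the saddle and 1.37 Å after the step. Pd4-C2 passes from 2.04 Å before the step to 2.14 Å in the transition structure and to 2.31 Å after the step. Pd4-C3 moves from 2.32 Å before the step to 2.28 Å at the transition state.

Next come the phosphorus atoms. At the transition state Pd4-P1 measures 2.28 Å; it is 2.33 Å before the step and 2.22 Å after the step. Pd4-P6 reads 2.30 Å in the transition state, against 2.24 Å before the step and 2.33 Å after the step. On Pd4, C2 lies opposite P1 at the start and the former H3 opposite P6 at the end; rearranged forms were not examined.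

OrbMol v2 imitates ωB97M-V/def2-TZVPD, and a small network trained at this level on similar steps corrected its electronic energies. I turn to the energies. Gas-phase electronic energy is meant, counted from the starting form, where nothing else is named. The step costs a 2.8 kcal/mol barrier in electronic energy. The path was traced from a single starting conformer. The guess for the barrier in electronic energy, 5.0 kcal/mol, came out 2.2 kcal/mol too high. The second minimum sits 2.7 kcal/mol below the first in electronic energy. The guess for end minus start in electronic energy, 2.0 kcal/mol, lay 4.7 kcal/mol too high.

I add the thermal side and get 1.8 kcal/mol as the free energy of activation at 298 K and one atmosphere (low modes treated after Grimme). The free energy of the step at 298 K comes to -3.1 kcal/mol. The correction enters the electronic energy only, and the thermal terms are the potential's own. In one direction, forward or back, the barrier is near the error of the method. Zero-point energy is missing from the electronic energies, and a hydrogen moves in this step.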